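What does the barrier of this step, `C1[C@@H]2C[C@H:7]([OH:8])[C@H:5]12>>C1C(C[CH:7]=[O:8])[CH2:5]1`, come to in two kinds of calculation, and where does the step stand in its class? By its class are meant the steps of two public data sets, computed anew, that share its pattern of bonds formed, broken and changed in order between the same elements.

Start with what has to be made and broken: C5-H8 forms, O8-H8 breaks, C7-C5 breaks, and O8-C7 rises to a double bond, all in the same step.

Now look at the reactant. It is an alcohol built on a fused bicycle of five carbon atoms, in which a three-membered ring and a four-membered ring share one carbon-carbon bond. C5 is one of the two carbons of that shared bond. The three-membered ring holds C5, the other fusion carbon and a methylene carbon. The four-membered ring holds C5, the other fusion carbon, a second methylene carbon and C7.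

C7 is bonded to C5 and to the second methylene carbon, and it bears one hydrogen and the hydroxyl group, which is O8 with H8 on it. C5 bears one hydrogen and has only carbon neighbours besides. Beyond the hydroxyl group, the skeleton carries no substituent.

So H8 has to pass from O8 to C5 while C7 and C5 part. At the saddle point the reacting atoms H8, O8, C7 and C5 form a ring of four atoms.

The product is an aldehyde with the four-membered ring opened and the three-membered ring kept. C7 is now the aldehyde carbon, and C5 is a ring methylene carbon with the former H8 as its new hydrogen.

Counted from the minimum at the reactant end of the path: electronic energies, gas phase, geometries from B3LYP-D3(BJ)/def2-SVP throughout.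

The barrier of this step: 69.5 kcal/mol at B3LYP/def2-SVP; 69.0 kcal/mol at B3LYP-D3(BJ)/def2-SVP; the move, -0.5 kcal/mol.

Among the 194 steps of its class computed alike the median move is 0.0 kcal/mol; between -0.4 kcal/mol and +0.4 kcal/mol lie eight of ten: this step lies under the lower end of that span.

A small median move, 0.0 kcal/mol: what counts on a next step of this class computed alike is the allowance, 0.4 kcal/mol around the barrier at B3LYP/def2-SVP with the median added: it held in eight of ten or more of these steps.

This step's own sum, 69.5 kcal/mol, misses its barrier at B3LYP-D3(BJ)/def2-SVP by 0.5 kcal/mol: more than the allowance; taken as it is, the barrier at B3LYP/def2-SVP misses that at B3LYP-D3(BJ)/def2-SVP by 0.5 kcal/mol; this step is itself among the 194 steps counted.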